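I read the bonds to make and break off the drawn step: `F[C:8]1=[CH:6][CH2:9][CH2:7][CH:11]=[CH:13]1.N#C/[CH:12]=[CH:2]/C#N>>F[c:8]1[cH:6][cH:9][cH:7][cH:11][cH:13]1.N#C[CH2:12][CH2:2]C#N`. H9 leaves C9, so H9-C9 breaks. H7 leaves C7, so C7-H7 breaks. H9 lands on C12, and H9-C12 forms. H7 lands on C2, and H7-C2 forms. That makes two bonds to hydrogen broken and two formed. C9 and C7 are neighbours in a six-membered ring, and each gives up one hydrogen. C12 and C2 are the two alkene carbons, and each holds a cyano group. C12-C2 drops to a single bond. C9-C7 gains double-bond character. C9-C6 and C7-C11 gain double-bond character too. The fluorine is bonded to C8 on both sides of the arrow, and the product ring is drawn as a benzene ring.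

The step drawn here, read from left to right, is a transfer of two hydrogens from a dihydroarene to an alkene, drawn as one step.

Now I ask how high this step is. What number belongs to its saddle point? And what number do I get when I change the kind of energy? I fix the convention now. The level is ωB97M-V/def2-TZVP//B3LYP-D3(BJ)/def2-SVP in the gas phase and the energies are given in electronic energy, unless something else is named; a barrier is counted from the separated molecules.

The climb to the saddle point is a barrier in electronic energy above the separated molecules at ωB97M-V/def2-TZVP//B3LYP-D3(BJ)/def2-SVP in the gas phase that comes to 30.2 kcal/mol. That is my base number. I go on one kind of energy at a time, and zero-point energy is next. The same saddle point now carries a barrier in electronic energy with zero-point energy above the separated molecules at ωB97M-V/def2-TZVP//B3LYP-D3(BJ)/def2-SVP in the gas phase that comes to 27.0 kcal/mol. Next I take enthalpy. Here the step carries a barrier in enthalpy above the separated molecules at ωB97M-V/def2-TZVP//B3LYP-D3(BJ)/def2-SVP in the gas phase that comes to 26.5 kcal/mol. Then comes free energy. The calculation places the step at a barrier in free energy (harmonic, 1 atm) above the separated molecules at ωB97M-V/def2-TZVP//B3LYP-D3(BJ)/def2-SVP in the gas phase that comes to 38.8 kcal/mol. Going from electronic energy to free energy (harmonic, 1 atm) at B3LYP-D3(BJ)/def2-SVP in the gas phase raises the barrier, counted from the separated molecules, by 8.6 kcal/mol.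

The treatment of low modes is the next choice. With that treatment the step has a barrier in free energy (low modes after Grimme, 1 atm) above the separated molecules at ωB97M-V/def2-TZVP//B3LYP-D3(BJ)/def2-SVP in the gas phase that comes to 39.8 kcal/mol. I come to the standard state last. The standard state is the fixed reference concentration of each dissolved species at which its free energy is quoted. With that reference the harmonic treatment gives a barrier in free energy (harmonic, 1 M) above the separated molecules at ωB97M-V/def2-TZVP//B3LYP-D3(BJ)/def2-SVP in the gas phase that comes to 37.0 kcal/mol. The low-mode treatment gives a barrier in free energy (low modes after Grimme, 1 M) above the separated molecules at ωB97M-V/def2-TZVP//B3LYP-D3(BJ)/def2-SVP in the gas phase that comes to 37.9 kcal/mol.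

I have one saddle point and several honest ways of quoting it. Where does the step lead? The path ends with a reaction energy of -41.1 kcal/mol in electronic energy between the minima at the two ends of the path at ωB97M-V/def2-TZVP//B3LYP-D3(BJ)/def2-SVP in the gas phase. It also carries a reaction energy of -39.9 kcal/mol in electronic energy between the minima at the two ends of the path at B3LYP-D3(BJ)/def2-SVP in the gas phase.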